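`O=[C:3]1[CH2:2][CH:6]=[CH:4][CH2:7][O:5]1`

I start with what stays put. Both reactions begin from a six-membered ring with one oxygen in it. I walk round it: C3 carries the carbonyl oxygen, then come C2, C6, C4, C7 and O5, and O5 closes back onto C3. The double bond sits between C6 and C4. Both reactions throw out carbon dioxide and leave a diene.

I write down what has to change. C2-C3 breaks. C7-O5 breaks. O5-C3 rises to a double bond, and that carbon leaves with its two oxygens. C2-C6 rises to a double bond. C4-C7 rises to a double bond. C6-C4 drops to a single bond. All of this belongs to one reaction step in each member.

Now the one difference: the group on C6. The hydrogen member is `O=[C:3]1[CH2:2][CH:6]=[CH:4][CH2:7][O:5]1`. The acetyl(methyl)amino member is `CC(=O)N(C)[C:6]1=[CH:4][CH2:7][O:5][C:3](=O)[CH2:2]1`. I place that group exactly. C6 has no bond that forms or breaks as drawn, yet its two ring bonds both change order. C6 is joined directly to C2, one end of a breaking bond. C7 lies two bonds away from C6, through C4.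

That gives me my questions. What does the group do to the barrier? What happens at C2-C3, right beside it? What happens at C7-O5, across the ring? What happens on O5?

The barrier comes first, and I fix the convention: energies are given in electronic energy at ωB97M-V/def2-TZVP//B3LYP-D3(BJ)/def2-SVP in the gas phase, unless something else is named, and a barrier is counted from the reactant at its lowest located minimum. For this pair, the calculation has it that from the hydrogen member to the acetyl(methyl)amino member the barrier in electronic energy above the reactant at its lowest located minimum at ωB97M-V/def2-TZVP//B3LYP-D3(BJ)/def2-SVP in the gas phase goes down by 6.8 kcal/mol, from 45.4 kcal/mol to 38.6 kcal/mol.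

Now I look inside the two transition states, with one more convention in place: bond orders are Wiberg bond orders in the IAO basis and charges are IAO charges, at B3LYP-D3(BJ)/def2-SVP. The group stands on C6, and C6 is joined to C2. The next bond to ask about is C2-C3. How long is it in each member? C2-C3 at the transition state of the hydrogen member, 1.79 Å, is longer than that bond at the transition state of the acetyl(methyl)amino member, 1.68 Å.

I cross the ring to the other breaking bond. How long is C7-O5? C7-O5 at the transition state of the hydrogen member, 2.16 Å, is shorter than that bond at the transition state of the acetyl(methyl)amino member, 2.25 Å.

Which of the two breaking bonds has come further within each member? C7-O5 is further along than C2-C3 at the transition state of the hydrogen member, and C7-O5 is further along than C2-C3 at the transition state of the acetyl(methyl)amino member. And where on the path do the two saddle points stand? In the calculation, the transition state is central in both members.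

Where does the step end? The reaction energy in electronic energy between the separate, relaxed molecules of the two sides at ωB97M-V/def2-TZVP//B3LYP-D3(BJ)/def2-SVP in the gas phase for the hydrogen member, 1.0 kcal/mol, and that for the acetyl(methyl)amino member, 1.0 kcal/mol, are about the same.

Now the charges on the ring atoms. The two members are about the same in the charge on C2, the charge on C7 and the charge on C3, all at the transition state. I note that and move on to O5, the atom shared by C7-O5 and O5-C3. The charge on O5 at the transition state of the hydrogen member, -0.42 e, is more positive than that at the transition state of the acetyl(methyl)amino member, -0.47 e.

Does the barrier go along with the charge on O5 in this pair?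

In this pair the lower barrier in electronic energy above the reactant at its lowest located minimum at ωB97M-V/def2-TZVP//B3LYP-D3(BJ)/def2-SVP in the gas phase goes with the more negative charge on O5 at the transition state.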